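I start with the groups on the reacting atoms in `O=c1o[cH:2][c:1](C(F)(F)F)[cH:3][cH:4]1.Br[C:7]#[CH:9]>>O=C1O[C@@H:2]2[C:1](C(F)(F)F)=[CH:3][C@H:4]1[C:7](Br)=[CH:9]2`. Partner A is `O=c1[cH:4][cH:3][c:1](C(F)(F)F)[cH:2]o1`, which bears C1, C2, C3 and C4, and partner B is `[CH:9]#[C:7]Br`, which bears C7 and C9. C1 carries the trifluoromethyl group. C2 sits next to the ring oxygen. C4 sits next to the ring carbonyl carbon. C7 carries bromine, and C9 carries hydrogen. The step drawn here, read from left to right, is a Diels-Alder reaction of a 2-pyrone with an alkyne.

Now I list the bonds. C4-C7 forms. C2-C9 forms. As drawn, no bond breaks. C3-C1 rises to a double bond. C1-C2 drops to a single bond. C4-C3 drops to a single bond. C7-C9 goes from triple to double in the drawing.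

That settles the bookkeeping. I still have open questions: how far apart the new bonding atoms stand at the saddle point, how far each bond has come, how high the barrier is, and where the step ends.

I take the two partners next. Which pairing of filled and empty frontier orbitals lies closer? The gap from the HOMO of partner A to the LUMO of partner B at B3LYP-D3(BJ)/def2-SVP, 7.3 eV, is larger than the gap from the HOMO of partner B to the LUMO of partner A at B3LYP-D3(BJ)/def2-SVP, 5.0 eV.

Now the saddle point. How far apart are the atoms of the new bonds? The optimised structure has 2.37 Å for C4-C7 and 2.16 Å for C2-C9 at the transition state. I check that it is a true saddle point, and it carries a single imaginary frequency of 500i cm-1. Does the path pause anywhere on the way? The path has a single stage.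

Next I want progress, so I fix my measure: by bond order is meant the Wiberg bond order in the IAO basis, by charge the IAO charge, at B3LYP-D3(BJ)/def2-SVP. How far has each new bond come? C4-C7 has made 27% of its change in bond order at the transition state. For the other bond, C2-C9 has made 36% of its change in bond order. I take the mean as well: the two forming bonds have made 31% of their change in bond order on average. Where does that place the saddle point between the two ends? The transition state is early.

Now the energy, and I fix the convention: the level here is ωB97M-V/def2-TZVP//B3LYP-D3(BJ)/def2-SVP in the gas phase and the kind of energy electronic energy, save where another is named; a barrier is measured from the separated molecules. How high is the climb? The calculation finds a 23.6 kcal/mol barrier above the separated molecules, in electronic energy at ωB97M-V/def2-TZVP//B3LYP-D3(BJ)/def2-SVP in the gas phase. Where does the step end? It closes with a reaction energy of -45.5 kcal/mol between the separate, relaxed molecules of the two sides, in electronic energy at ωB97M-V/def2-TZVP//B3LYP-D3(BJ)/def2-SVP in the gas phase.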